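In `CC(=O)Oc1cccc[c:9]1[O:8]/[C:6](C)=[N:4]/C>>CC(=O)Oc1cccc[c:9]1[N:4](C)[C:6](C)=[O:8]`, the ring carbon C9 carries O8, and the ring carbon next to C9 carries an acetate group, bonded through its ester oxygen, while the other four ring carbons each carry a hydrogen. The step drawn here, read from left to right, is a Chapman rearrangement. The molecule on the left, `C/[N:4]=[C:6](\C)[O:8][c:9]1ccccc1OC(C)=O`, is an aryl imidate: O8 links C9 to C6, C6 bears a methyl group and a double bond to N4, and N4 bears a methyl group as well. The molecule on the right, `CC(=O)Oc1cccc[c:9]1[N:4](C)[C:6](C)=[O:8]`, is an amide, with N4 bonded to three carbons: C9, C6 and the carbon of its methyl group. The amide nitrogen N4 stands directly on the ring, next to the ring carbon with the acetate group. Here O8 stands on C6 alone, as the carbonyl oxygen of the amide. At the ring carbon, C9-N4 forms and C9-O8 breaks. Around C6, O8-C6 rises to a double bond and C6-N4 drops to a single bond. The acetate group has a methyl group on its carbonyl carbon. The two molecules are isomers, and neither carries a formal charge. Nothing was optimised in a solvent model: the gas-phase geometries are kept, and the energy in such a model is computed on them as they are; every barrier is taken from the reactant at its lowest located minimum; one level serves throughout, B3LYP-D3(BJ)/def2-SVP, and the energies are electronic. This step's barrier stands at 39.7 kcal/mol in the gas phase and at 38.7 kcal/mol in a conductor-like polarizable continuum model of toluene: a change of -1.0 kcal/mol. Looking at all 151 counted steps of this class, the shifts centre on a median of -1.1 kcal/mol, with eight of ten inside -1.9 kcal/mol to -0.6 kcal/mol; this step belongs to those counted and lies within that span. When a further step of the class is taken up, take 1.1 kcal/mol off its barrier in the gas phase to estimate the one in the conductor-like model of toluene, plus or minus 0.8 kcal/mol (so far does the span reach from its median); the margin is as wide as the shift scatters in the class and says nothing of a model's accuracy; at 0.8 kcal/mol the margin is over half of the median's 1.1 kcal/mol: the rule says which way the barrier shifts rather than how far. This step's barrier by the rule is 39.7 kcal/mol less 1.1 kcal/mol, which is 38.6 kcal/mol; the calculation in the conductor-like model of toluene gives 38.7 kcal/mol, a distance of 0.1 kcal/mol, inside the margin; had nothing been taken off, 1.0 kcal/mol would lie between the two.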